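At the reactant end of the path, before any bond has started to change, two separate molecules stand as partners, and the whole step as drawn reads `CC(C)[C:2](C)=[C:6]=O.CC(C)[CH:3]=[O:5]>>CC(C)[C@:2]1(C)[C:6](=O)[O:5][C@@H:3]1C(C)C`. As drawn, from left to right, this step is a [2+2] cycloaddition of a ketene with a carbonyl compound to a beta-lactone.

What is the first partner? It is the ketene `C[C:2](=[C:6]=O)C(C)C`. Its two adjacent double bonds run from C2 through C6 to an oxygen atom that carries no label. C6 has no substituent beyond C2 and that oxygen. C2 carries two groups, a methyl group and an isopropyl group, and it bears no hydrogen.

What is the second partner? It is the aldehyde `CC(C)[CH:3]=[O:5]`. Its carbonyl group consists of C3 double-bonded to O5. C3 carries one hydrogen and one isopropyl group, and O5 carries nothing further.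

Which bonds form? There are two, and each joins one partner to the other. C2-C3 forms between the substituted carbon of the ketene and the carbonyl carbon of the aldehyde. C6-O5 forms between the middle carbon of the ketene and the aldehyde oxygen.

Which bonds change without coming apart? C2-C6 drops to a single bond. C3-O5 drops to a single bond. No bond breaks in the drawn structures, and the double bond from C6 to the unlabelled oxygen stands in the product as well.

What does the product look like? It has one four-membered ring, and that ring is a lactone. Going round it, C2 is bonded to C3, C3 to O5, O5 to C6, and C6 to C2.

Which groups sit on these atoms in the product? C2 has four carbon neighbours: its methyl group, its isopropyl group, C3 and C6. C3 keeps its hydrogen and its isopropyl group, and it is bonded to C2 and O5. C6 is the carbonyl carbon of the lactone. An isopropyl group therefore stands on each of the two adjacent ring carbons C2 and C3. Each of these groups is attached through a carbon that carries one hydrogen and two methyl groups. Both C2 and C3 are stereocentres in the product as drawn.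

Counted from the complex of the two partners, the energies are electronic, at B3LYP-D3(BJ)/def2-SVP in the gas phase; how far a bond has come is measured by the share made of its change in Wiberg bond order from end to end of the path. The barrier comes to 28.6 kcal/mol, the reaction energy to -26.1 kcal/mol. At the saddle point C2-C3 measures 2.52 Å (bond order 0.27) and C6-O5 measures 1.71 Å (bond order 0.50). At the saddle point the two forming bonds have come 37% of their way on the mean; its class, 342 steps computed alike, has a median of 34%, with eight of ten from 29% to 41%: this step lies inside that span. Cut in two at their median reaction energy, -30.7 kcal/mol, these steps part so: the more downhill half has its saddle points at a median of 32%, the other half at 36%: 4 points apart, the more downhill half the less far along, but step by step the tie is weak (a correlation of +0.33 between reaction energy and progress; under +0.50): in this class the two halves do not part clearly; this step is of the less downhill half. Over 87 classes computed alike the classes' saddle points lie at a median of 27% in the most downhill third of the classes, by their median reaction energies (-107.9 kcal/mol to -31.5 kcal/mol), of 39% in the middle third and of 51% in the third at the uphill end (-9.5 kcal/mol to +39.7 kcal/mol); this step's class, at -30.7 kcal/mol, stands in the middle third; for related steps textbooks know this direction, the more downhill the earlier the saddle point, as the Hammond postulate. A next step of this step's class has 7 points to allow for around the class's median: eight of ten or more of its steps keep within that.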